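The bonds to be made and broken can be read from the drawing `CCOc1cccc[c:7]1[O:3][C:4](C)=[S:1]>>CCOc1cccc[c:7]1[S:1][C:4](C)=[O:3]`: C7-S1 forms and C7-O3 breaks. S1 stays on C4 and bonds to the ring carbon C7, while O3 leaves C7 and stays on C4. O3-C4 rises to a double bond and C4-S1 drops to a single bond. The ring carbon directly next to C7 carries an ethoxy group here. In the second member, `C[C:4](=[S:1])[O:3][c:7]1ccccc1Oc1ccccc1`, the same ring carbon carries a phenoxy group, and the rest of the molecule is unchanged. The varied group stands on no atom that gains or loses a bond; it sits next to C7, the atom that exchanges O3 for S1.

What does this exchange at the neighbouring carbon do to the height of the step? Does it reach the breaking bond at C7, the forming bond at C7, or both? Does it reach the end of the step as well?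

Here the level is ωB97M-V/def2-TZVP//B3LYP-D3(BJ)/def2-SVP in the gas phase, energies are told in electronic energy and a barrier is measured from the reactant at its lowest located minimum, save where something else is named. For the height of the step, going from the phenoxy member to the ethoxy member raises the barrier in electronic energy above the reactant at its lowest located minimum at ωB97M-V/def2-TZVP//B3LYP-D3(BJ)/def2-SVP in the gas phase by 2.1 kcal/mol, from 44.1 kcal/mol to 46.2 kcal/mol.

The saddle points come next. By bond order is meant the Wiberg bond order in the IAO basis, at B3LYP-D3(BJ)/def2-SVP. Take C7-O3 to begin with, the bond that is being lost at the atom beside the group, and then C7-S1, the bond being made at that same atom. How long is each at the saddle point, and what share of its change in bond order has each made? The two members are about the same in the C7-S1 distance, the C7-O3 distance, the share of its change in bond order that C7-S1 has made and the share of its change in bond order that C7-O3 has made, all at the transition state.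

Within each member, the two bonds can also be set against each other. For one partner, C7-O3 and C7-S1 are about equally far along at the transition state of the ethoxy member. For the other, C7-O3 and C7-S1 are about equally far along at the transition state of the phenoxy member. Where on the path does the saddle point lie? The transition state is central in both members.

Both paths end with S1 on C7 and O3 double-bonded to C4. How do the two end points compare? The reaction energy in electronic energy between the reactant and the product, each at its lowest located minimum at ωB97M-V/def2-TZVP//B3LYP-D3(BJ)/def2-SVP in the gas phase for the phenoxy member, -13.3 kcal/mol, and that for the ethoxy member, -13.2 kcal/mol, are about the same.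

The two barriers appear once again in a second comparison: the barrier in electronic energy above the reactant at its lowest located minimum at B3LYP-D3(BJ)/def2-SVP in the gas phase for the ethoxy member, 44.1 kcal/mol, is higher than that for the phenoxy member, 41.9 kcal/mol.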